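Here is the drawing as a synthetic chemist reads it: `CC[C@@](C)(NC(=O)c1sc(C)nc1-c1ccc(OC)c(OC)c1)[C:8]#[CH:6].COc1ccc([N:7]=[N+:3]=[N-:5])cc1>>CC[C@@](C)(NC(=O)c1sc(C)nc1-c1ccc(OC)c(OC)c1)[c:8]1[cH:6][n:7](-c2ccc(OC)cc2)[n:3][n:5]1`. On the alkyne, C6 carries only its hydrogen, and C8 is joined to a stereocentre that bears a methyl group, an ethyl group and the amide nitrogen. That amide runs out to a thiazole ring with a dimethoxyphenyl group on it. On the azide, N7 carries the anisyl ring, with the methoxy group para to it; next come the middle nitrogen, N3, and the terminal nitrogen, N5.

As drawn, the step is a cycloaddition of an azide to a terminal alkyne that gives the 1,4-triazole. Two bonds form: C6-N7 and C8-N5. The product carries a new five-membered ring of two carbons and three nitrogens, with the anisyl ring on one nitrogen and the stereocentre on one carbon. No bond breaks as drawn, and the bonds to watch beside the new ones are C6-C8, N7-N3 and N3-N5. Both energies and geometries were computed with a neural network potential named OrbMol v2. The potential imitates ωB97M-V/def2-TZVPD. A small network taught on related steps at the potential's target DFT level corrected both geometries and energies.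

The open questions are plain ones. At the saddle point, does the alkyne end with the hydrogen or the end with the stereocentre sit closer to its nitrogen? C6-N7 at the saddle point, 2.19 Å, is longer than C8-N5, 2.10 Å. For scale, the finished ring has a C6-N7 length of 1.35 Å at the path's product end and C8-N5 at 1.36 Å at the product end of the path.

Bond orders (Wiberg) and charges were computed with GFN2-xTB. How much bonding do the two new contacts show? The saddle point has a bond order of 0.24 for C6-N7 at the saddle and a bond order of 0.28 for C8-N5. And what do the triple bond and the azide bonds look like in that same structure? The computation yields a bond order of 2.58 for C6-C8, a bond order of 1.46 for N7-N3 and a bond order of 2.05 for N3-N5.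

Which partner gives up electrons to the other? The substrate has given up electron density at the transition state, and the anisyl azide has taken up electron density at the saddle point.

That leaves the energy, which is what a synthetic chemist wants to see. The measure is gas-phase electronic energy, from the complex of both partners. How high is the climb? The computation gives a barrier of 29.9 kcal/mol. And where does the step finish? The step closes with a -64.8 kcal/mol reaction energy from the first minimum to the last. The start is one located arrangement of the partners, in one conformer, which need not be the lowest.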